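Which bonds change in the step `C[N+:6](C)([CH2:7][CH3:5])[CH-:3][c:4]1ccccc1F>>[CH2:5]=[CH2:7].C[N:6](C)[CH2:3][c:4]1ccccc1F`, and how high is its barrier? The bonds to be made and broken are these: H5-C3 forms, while H5-C5 and C7-N6 break. As drawn, from left to right, this step is an alpha',beta elimination of a free ammonium ylide over five centres, the ylide carbon taking the beta hydrogen, giving an alkene and a tertiary amine. The reactant is a single molecule, an ammonium ylide carrying both formal charges: plus on N6 and minus on C3. N6 bears two methyl groups, an ethyl group through C7, and C3. C3 bears one hydrogen and an aryl ring through C4, and that ring has fluorine on the carbon next to C4. In the ethyl group, C7 is the methylene bonded to N6 and C5 is the methyl end, with H5 among its three hydrogens. The ylide carbon C3 and the beta carbon C5 are linked through N6 and C7, and these four atoms with H5 are the five centres. New on the product side are ethene, in which C5-C7 rises to a double bond, and a neutral tertiary amine, in which C3 is a methylene group carrying the former H5. Electronic energies in the gas phase, barriers from the reactant at its lowest located minimum; both levels on geometries from B3LYP-D3(BJ)/def2-SVP. This step's barrier reads 10.2 kcal/mol at B3LYP-D3(BJ)/def2-SVP and 9.4 kcal/mol at B3LYP-D3(BJ)/def2-TZVP, a move by -0.8 kcal/mol. The moves of 35 steps computed alike in its class have the median +0.9 kcal/mol; between +0.4 kcal/mol and +1.4 kcal/mol fall eight of ten moves: this step lies under the lower end of that span. For a next step of this class computed alike, add the class's median to its barrier at B3LYP-D3(BJ)/def2-SVP and allow 0.5 kcal/mol either way for the barrier at B3LYP-D3(BJ)/def2-TZVP: eight of ten or more of the counted steps lay inside. Taken as it is, this step's barrier at B3LYP-D3(BJ)/def2-SVP misses the one at B3LYP-D3(BJ)/def2-TZVP by 0.8 kcal/mol; with the median added it reads 11.1 kcal/mol and misses by 1.7 kcal/mol: outside the allowance; on this step the median added makes the miss larger, not smaller. The 35 steps counted include this step. With the geometries unchanged, a better level, ωB97M-V/def2-TZVP, gives this step a barrier of 18.4 kcal/mol.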